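The bonds to be made and broken are named by the atom labels of the reaction as drawn: `C[Si](C)(C)C[C:5](=[CH2:1])[CH-:2][N+:8]#[C:3]C>>C[Si](C)(C)C[C:5]1=[CH:2][N:8]=[C:3](C)[CH2:1]1`. The step drawn here, read from left to right, is a 1,5-electrocyclisation of a C-vinyl nitrile ylide. The reactant is an open chain of five reacting atoms in the sequence C1, C5, C2, N8 and C3, and it carries two formal charges: C2 bears the negative charge and N8 the positive one. C1 is a terminal methylene carbon, doubly bonded to C5. C5 also bears a methylene group that carries a trimethylsilyl group, and this silicon stands outside the reacting chain. C2 bears one hydrogen and links C5 to N8. N8 is triply bonded to C3, and C3 carries a methyl group. The two ends of the chain, C1 and C3, are unbonded in the reactant. One bond forms in this step: C3-C1 closes the chain. No bond breaks as drawn, and three bonds change their drawn order. C3-N8 drops to a double bond. C5-C1 drops to a single bond. C2-C5 rises to a double bond. C2-N8 is drawn as a single bond on both sides of the reaction. What is new in the product, `C[C:3]1=[N:8][CH:2]=[C:5](C[Si](C)(C)C)[CH2:1]1`, is an uncharged five-membered ring, in which C1 is a methylene carbon bonded to both C3 and C5. The methyl group on C3 and the trimethylsilylmethyl side chain on C5 now stand on this ring. On geometries from B3LYP-D3(BJ)/def2-SVP throughout: electronic energies in the gas phase, with barriers from the reactant at its lowest located minimum. Between B3LYP/def2-SVP and B3LYP-D3(BJ)/def2-SVP this step's barrier moves by -0.6 kcal/mol: from 14.7 kcal/mol to 14.1 kcal/mol. Eight of ten of the 65 steps of its class computed alike show a move between -1.4 kcal/mol and -0.2 kcal/mol, with a median of -0.8 kcal/mol: this step lies inside that span. For a next step of this class computed alike: add the class's median to the barrier at B3LYP/def2-SVP and allow for 0.6 kcal/mol: in eight of ten or more of these steps the sum lay that near the barrier at B3LYP-D3(BJ)/def2-SVP. For this step too the sum came within the allowance: 13.9 kcal/mol, 0.2 kcal/mol from its barrier at B3LYP-D3(BJ)/def2-SVP; with nothing added the two barriers lie 0.6 kcal/mol apart; this step is one of the 65 steps counted.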